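`CC(C)C/[CH:3]=[CH:7]/[O:8][CH2:1]/[CH:9]=[CH:6]/C`

A: When the group on C3 changes from isobutyl to cyclopropyl, how far does the barrier of this rearrangement move, and what happens at the transition state?

B: Start with the structures. What exactly reacts?

A: The isobutyl member runs as `CC(C)C/[CH:3]=[CH:7]/[O:8][CH2:1]/[CH:9]=[CH:6]/C>>CC(C)C[C@H:3]([C@H:6](C)[CH:9]=[CH2:1])[CH:7]=[O:8]`, and the cyclopropyl member runs as `C/[CH:6]=[CH:9]/[CH2:1][O:8]/[CH:7]=[CH:3]/C1CC1>>C[C@H:6]([CH:9]=[CH2:1])[C@@H:3](C1CC1)[CH:7]=[O:8]`. In both reactants, O8 is bonded to C7 and to C1. C7 carries a double bond to C3, and C1 is the methylene next to the double bond between C9 and C6.

B: And the bonds that change?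

A: C3-C6 forms and O8-C1 breaks. C7-O8 rises to a double bond, and C1-C9 rises to a double bond. C3-C7 drops to a single bond, and C9-C6 drops to a single bond. The reacting atoms form a ring of six atoms at the transition state, a boat in both members.

B: The varied group stands on C3 itself, then, an atom that gains a new bond. What does the swap do to the barrier? What happens at C3-C6? And at O8-C1?

A: The barrier comes first. Unless something else is named, an energy here is an electronic energy at ωB97M-V/def2-TZVP on geometries from B3LYP-D3(BJ)/def2-SVP in the gas phase, and a barrier is counted from the reactant at its lowest located minimum. In the calculation, from the cyclopropyl member to the isobutyl member the barrier in electronic energy above the reactant at its lowest located minimum at ωB97M-V/def2-TZVP//B3LYP-D3(BJ)/def2-SVP in the gas phase goes up by 1.3 kcal/mol, from 35.6 kcal/mol to 36.9 kcal/mol.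

B: Now the two transition states. The group stands on C3. The bond to ask about next is C3-C6, and then O8-C1.

A: By bond order is meant the Wiberg bond order in the IAO basis, at B3LYP-D3(BJ)/def2-SVP. In the optimised structures, the two members are about the same in the C3-C6 distance, the O8-C1 distance, the share of its change in bond order that C3-C6 has made and the share of its change in bond order that O8-C1 has made, all at the transition state.

B: Within each member, which of the two bonds has come further?

A: At the transition state of the isobutyl member, C3-C6 is less advanced than O8-C1. Turning to the cyclopropyl group, O8-C1 is further along than C3-C6 at the transition state of the cyclopropyl member.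

B: Where does each transition state stand on the path from reactant to product?

A: The calculation places it plainly: the transition state is central in both members.

B: And where does the step end?

A: Each product carries a carbonyl group at C7 and a methylene end at C1. For the energy of the step, the computed result is that the reaction energy in electronic energy between the separate, relaxed molecules of the two sides at ωB97M-V/def2-TZVP//B3LYP-D3(BJ)/def2-SVP in the gas phase for the cyclopropyl member, -15.7 kcal/mol, and that for the isobutyl member, -15.4 kcal/mol, are about the same.

B: What do the barriers look like at the level used for the geometries?

A: There, the barrier in electronic energy above the reactant at its lowest located minimum at B3LYP-D3(BJ)/def2-SVP in the gas phase for the isobutyl member, 30.1 kcal/mol, is higher than that for the cyclopropyl member, 28.6 kcal/mol.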